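The groups that stand on and next to the reacting atoms can be read off the reaction as drawn: `C[Si](C)(C)O[C:8]1=[CH:6][CH2:3][C:5](=O)[O:9][CH2:2]1>>C[Si](C)(C)O[C:8]([CH:6]=[CH2:3])=[CH2:2].O=[C:5]=[O:9]`. As drawn, from left to right, this step is a retro-hetero-Diels-Alder loss of carbon dioxide from a 3,6-dihydro-2-pyranone to a diene.

The reactant is a lactone with a ring of six members, which runs C8, C6, C3, C5, O9, C2 and closes back on C8. C8 bears the trimethylsilyloxy group and holds the ring double bond to C6, and C6 bears one hydrogen. C3 is a methylene group set between C6 and the carbonyl carbon C5. C5 bears the carbonyl oxygen outside the ring and is joined to the ring oxygen O9. O9 is also joined to C2, a second methylene group, and C2 is bonded to C8. The silicon atom and its three methyl groups stand outside the ring, and the oxygen that links silicon to C8 keeps both of its bonds.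

Two bonds break, C3-C5 and C2-O9, and the ring is opened at two places. The pair O9 and C5 leaves as a separate molecule. As drawn, no new bond forms between atoms that were apart in the reactant; the other four changes are changes of order. C3-C6 rises to a double bond. C8-C2 rises to a double bond. C6-C8 drops to a single bond. O9-C5 rises to a double bond. No hydrogen moves: C2 and C3 keep two each, and C6 keeps its one. The open-chain diene has C2 and C3 as its methylene ends, and the trimethylsilyloxy group stands on its inner carbon C8. C5 now bears two double bonds to oxygen, in carbon dioxide.

Counted from the reactant at its lowest located minimum: electronic energies, gas phase, geometries from B3LYP-D3(BJ)/def2-SVP throughout. At B3LYP-D3(BJ)/def2-SVP this step's barrier is 41.1 kcal/mol, at B3LYP-D3(BJ)/def2-TZVP 38.6 kcal/mol: a move by -2.5 kcal/mol. That move has a median of -2.9 kcal/mol in its class (476 steps computed alike) and runs from -3.5 kcal/mol to -2.3 kcal/mol in eight of ten: this step lies inside that span. The barrier at B3LYP-D3(BJ)/def2-SVP with the class's median added came within 0.6 kcal/mol of the barrier at B3LYP-D3(BJ)/def2-TZVP in eight of ten or more of these steps: allow for as much on a next step of the class. Tried on this step: 38.2 kcal/mol expected, 38.6 kcal/mol found at B3LYP-D3(BJ)/def2-TZVP: off by 0.4 kcal/mol, inside the allowance.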